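Drawn as `[CH3:10][C-:2]=[N+:7]=[C:3]([CH3:9])N`, the starting structure is a chain of three heavy atoms with a formally positive nitrogen, N7, in the middle. C2 carries the formal negative charge and one methyl group. C3 carries no formal charge and bears an amino group and a second methyl group. Double bonds join N7 to both C2 and C3. Two hydrogen shifts start from this one structure, and the labels C2, C3 and N7 name the same atoms on both paths.

On path 1 a hydrogen of the methyl group on C3 crosses the chain to C2: `C[C-:2]=[N+:7]=[C:3](N)[CH3:9]>>C/[CH:2]=[N:7]/[C:3](N)=[CH2:9]`. The methyl carbon here is C9 and the moving hydrogen is H9. C2-H9 forms and C9-H9 breaks, while C3-C9 rises to a double bond and C3-N7 drops to a single bond. The product is `C=C(N)/N=C/C`.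

On path 2 the two ends of the chain change places. A hydrogen of the methyl group on C2 crosses to C3: `C[C:3](N)=[N+:7]=[C-:2][CH3:10]>>C[CH:3](N)[N:7]=[C:2]=[CH2:10]`. The methyl carbon here is C10 and the moving hydrogen is H10. C3-H10 forms and C10-H10 breaks, while C10-C2 rises to a double bond and C3-N7 drops to a single bond. The product is `[CH2:10]=[C:2]=[N:7][CH:3](C)N`, and its C3 carries a hydrogen, an amino group, a methyl group and N7.

From these structures the forecaster pictured both shifts as a hydrogen crossing the three-atom chain to the far carbon. The forecaster reasoned that C9 would sit on the positive end of the chain with acidic bonds to hydrogen, and that C2 would be the natural site for a proton. On path 1 the polarity of the chain should work with the migration, and the conjugated product should help as well. On path 2 H10 would have to leave the least acidic methyl group and reach C3 essentially as a hydride. The forecaster thought that the charge pattern would oppose this move. The forecaster argued that the path 2 product would lose conjugation and be the poorer one. The forecaster expected that path 1 would have the lower barrier, and it guessed a figure for the gap.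

Unless something else is named, an energy here is an electronic energy at ωB97M-V/def2-TZVP on geometries from B3LYP-D3(BJ)/def2-SVP in the gas phase, and a barrier is counted from the minimum at the reactant end of the path. The blind forecast that path 1 would have the lower barrier holds: the barrier in electronic energy above the minimum at the reactant end of the path at ωB97M-V/def2-TZVP//B3LYP-D3(BJ)/def2-SVP in the gas phase on path 1, 19.7 kcal/mol, is lower than that on path 2, 41.9 kcal/mol. On the size of the gap, the blind forecast of 9.0 kcal/mol for the gap by which path 1 would lie below the other, both barriers taken in electronic energy above the minimum at the reactant end of the path at ωB97M-V/def2-TZVP//B3LYP-D3(BJ)/def2-SVP in the gas phase, came out 13.2 kcal/mol too small.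

Set side by side, path 1 is favoured over path 2, of the paths computed, and the barrier in electronic energy above the minimum at the reactant end of the path at ωB97M-V/def2-TZVP//B3LYP-D3(BJ)/def2-SVP in the gas phase of path 2 lies 22.2 kcal/mol above that of path 1.

How far have the bonds moved at each saddle point? The charges are IAO charges and the bond orders are of Wiberg's kind, in the IAO basis, at B3LYP-D3(BJ)/def2-SVP. For H9 on path 1, C9-H9 has covered 44% of the way to its product bond order at the transition state of path 1, and C2-H9 has covered 42% of the way to its product bond order. For H10 on path 2, C10-H10 has covered 48% of the way to its product bond order at the transition state of path 2, and C3-H10 has covered 45% of the way to its product bond order. At the transition state of path 2, C10-H10 and C3-H10 are about equally far along. The transition state is central in both paths.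

The charges along the route of each moving hydrogen complete the view of these saddle points. The route on path 1 runs through C9 with a charge of -0.46 e at the transition state of path 1, H9 with a charge of 0.14 e and C2 with a charge of -0.05 e. The route on path 2 runs through C10 with a charge of -0.36 e at the transition state of path 2, H10 with a charge of 0.06 e and C3 with a charge of 0.14 e.

The two paths also end at different products. At those ends, the reaction energy in electronic energy between the minima at the two ends of the path at ωB97M-V/def2-TZVP//B3LYP-D3(BJ)/def2-SVP in the gas phase on path 2, -19.8 kcal/mol, is higher than that on path 1, -29.5 kcal/mol.

A second pair of barriers comes from the geometry calculations. Path 1 has a barrier of 21.4 kcal/mol in electronic energy above the minimum at the reactant end of the path at B3LYP-D3(BJ)/def2-SVP in the gas phase on path 1. Path 2 has a barrier of 41.1 kcal/mol in electronic energy above the minimum at the reactant end of the path at B3LYP-D3(BJ)/def2-SVP in the gas phase on path 2.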